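`CC(=O)/[CH:7]=[N+:5](\C)[CH2-:8].C/[CH:9]=[CH:1]/[N+](=O)[O-]`

The bonds to be made are C7-C9 and C8-C1, in the reaction `CC(=O)/[CH:7]=[N+:5](\C)[CH2-:8].C/[CH:9]=[CH:1]/[N+](=O)[O-]>>CC(=O)[C@@H:7]1[N:5](C)[CH2:8][C@@H:1]([N+](=O)[O-])[C@@H:9]1C`. The step drawn here, read from left to right, is a 1,3-dipolar cycloaddition of an azomethine ylide to an alkene. In the partner `CC(=O)/[CH:7]=[N+:5](\C)[CH2-:8]`, N5 bears a methyl group and a positive formal charge, C8 is a methylene end with a negative formal charge, and C7 carries the non-reacting carbonyl group. N5 is the middle atom of the dipole, between C7 and C8. In the partner `C/[CH:9]=[CH:1]/[N+](=O)[O-]`, C9 bears a methyl group and C1 bears the nitro group, and these two carbons are joined by a double bond. Each new bond joins a carbon of one partner to a carbon of the other: C7 and C8 come from the ylide, C9 and C1 from the alkene. No bond breaks in the drawing; C9-C1 and C7-N5 each drop to a single bond.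

The product `CC(=O)[C@H:7]1[C@@H:9](C)[C@H:1]([N+](=O)[O-])[CH2:8][N:5]1C` contains a five-membered ring with one nitrogen atom. Read around that ring, the atoms run N5, C8, C1, C9 and C7. The nitro group stays on C1, the methyl groups stay on C9 and N5, and the carbonyl group stays on C7. In the product N5 carries no formal charge. The transition state on this path is exo, with the carbonyl group on C7 s-cis.

The path can now be told in energies and bond orders. Unless something else is named, barriers are counted from the complex of the two partners and given in electronic energy, in the gas phase, at B3LYP-D3(BJ)/def2-SVP. Bond orders are Wiberg bond orders in the IAO basis and charges are IAO charges.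

On the climb the atoms to look at are C7, C9, C8 and C1. Once 26% of the stretch of the path in which the bonds change lies behind, the electronic energy at B3LYP-D3(BJ)/def2-SVP in the gas phase has come to 3.9 kcal/mol above the complex of the two partners; C7-C9 measures 2.40 Å (bond order 0.22), C8-C1 measures 2.64 Å (0.13). Where does the transition state lie? The transition state comes at 40% of the stretch of the path in which the bonds change. How high is the barrier? The computed climb comes out as a 4.8 kcal/mol barrier above the complex of the two partners, in electronic energy at B3LYP-D3(BJ)/def2-SVP in the gas phase. Next to it stands a 5.4 kcal/mol barrier above the complex of the two partners, in electronic energy at ωB97M-V/def2-TZVP//B3LYP-D3(BJ)/def2-SVP in the gas phase. How far have the two forming bonds come at the transition state? Early or late is judged here by the bond orders: on average the two forming bonds have come 29% of their way at the transition state (early under 40%, late over 60%), which makes it early; the place on the way, in per cent of the stretch, is a second measure. Along the path the bonds change in one stage.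

On the descent the atoms to look at are again C7, C9, C8 and C1. Once 77% of the stretch of the path in which the bonds change lies behind, the electronic energy at B3LYP-D3(BJ)/def2-SVP in the gas phase has come to 10.3 kcal/mol below the complex of the two partners; C7-C9 measures 1.73 Å (bond order 0.83), C8-C1 measures 2.07 Å (0.62). From the point at 77% of that stretch the energy has 23.6 kcal/mol yet to fall to the minimum at the product end of the path. The step as a whole has a reaction energy that comes to -33.9 kcal/mol between the minima at the two ends of the path, in electronic energy at B3LYP-D3(BJ)/def2-SVP in the gas phase. For steps of this kind the more reliable ωB97M-V/def2-TZVP puts the reaction energy about 9 kcal/mol lower than B3LYP-D3(BJ)/def2-SVP does, which would make it about -43 kcal/mol for this step.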